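Start with the drawing: `CCC[C:5]#[N+:1][S-:2].C[C:3](CC(F)(F)F)=[O:8]>>CCC[C:5]1=[N:1][S:2][C@@:3](C)(CC(F)(F)F)[O:8]1`. Partner A is `CCC[C:5]#[N+:1][S-:2]`, which bears N1, S2 and C5, and partner B is `C[C:3](=[O:8])CC(F)(F)F`, which bears C3 and O8. In partner A a propyl chain sits on C5, and C5 is triply bonded to N1, which carries a formal positive charge. S2, on the far side of N1, carries a formal negative charge. In partner B, C3 bears a methyl group and a methylene group that leads on to the trifluoromethyl group, and O8 is doubly bonded to C3. The step drawn here, read from left to right, is a 1,3-dipolar cycloaddition of a nitrile sulfide to a carbonyl group.

What has to change? Two bonds form, C5-O8 and S2-C3. The product holds a five-membered ring. O8-C3 drops to a single bond, and C5-N1 is drawn triple on the left and double on the right. That leaves open questions. How long are the new contacts at the saddle point? How far has each bond come there? Which partner gives electrons, what does it cost to bend each partner into shape, and how high is the climb?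

The optimised saddle point, with a single imaginary frequency of 380i cm-1, has 1.95 Å for C5-O8 and 2.49 Å for S2-C3 at the transition state. In the finished ring the same contacts have become C5-O8 measuring 1.37 Å at the product end of the path and S2-C3 measuring 1.89 Å.

Lengths alone leave the progress of each bond open, and for that, the bond orders are of Wiberg's kind, in the IAO basis and the charges are IAO charges, at B3LYP-D3(BJ)/def2-SVP. The new contacts show a C5-O8 bond order of 0.31 at the transition state and an S2-C3 bond order of 0.40. The old bonds show a C5-N1 bond order of 2.24 and an O8-C3 bond order of 1.48. Where does this place the saddle point between the two ends? On average the two forming bonds stand at 37% of their change in bond order, and the transition state is early. Does anything interrupt the path between its ends? The path has a single stage, with a synchronicity of 0.82 at the transition state.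

Which partner gives electrons? Partner A has given up 0.18 e of charge at the transition state, and partner B has taken up 0.18 e of charge at the transition state. Among the frontier orbitals, the gap from the HOMO of partner A to the LUMO of partner B at B3LYP-D3(BJ)/def2-SVP, 4.7 eV, is smaller than the gap from the HOMO of partner B to the LUMO of partner A at B3LYP-D3(BJ)/def2-SVP, 7.1 eV.

Now the cost of bending each partner into shape, and for energies a convention is needed. The setting, unless another is named: electronic energy with zero-point energy, ωB97M-V/def2-TZVP//B3LYP-D3(BJ)/def2-SVP, the gas phase, with a barrier measured from the complex of the two partners. On the bending itself, the electronic distortion energy of partner B at B3LYP-D3(BJ)/def2-SVP in the gas phase, 12.0 kcal/mol, is smaller than that of partner A, 20.8 kcal/mol. Set against it, the calculation finds an electronic interaction energy of -33.4 kcal/mol between the two distorted partners at the transition state at B3LYP-D3(BJ)/def2-SVP in the gas phase.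

How high, then, is the climb for the whole step? The computed answer is a 15.5 kcal/mol barrier in electronic energy with zero-point energy above the complex of the two partners at ωB97M-V/def2-TZVP//B3LYP-D3(BJ)/def2-SVP in the gas phase. And where does the step end? The path closes with a reaction energy that comes to -23.0 kcal/mol in electronic energy with zero-point energy between the minima at the two ends of the path at ωB97M-V/def2-TZVP//B3LYP-D3(BJ)/def2-SVP in the gas phase.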